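`[CH:6]#[N+:1][CH2-:7].C[C:4]#[C:2]c1cccnc1`

Which atoms of the two reactants are joined in this step, and what stands at those atoms? A methyl group sits on C4 and a pyridine ring on C2 of the alkyne, with one hydrogen on C6 and two hydrogens on C7 of the ylide, as drawn in `[CH:6]#[N+:1][CH2-:7].C[C:4]#[C:2]c1cccnc1>>C[C:4]1=[C:2](c2cccnc2)[CH2:7][N:1]=[CH:6]1`. As drawn, from left to right, this step is a 1,3-dipolar cycloaddition of a nitrile ylide to an alkyne.

The ylide `[CH:6]#[N+:1][CH2-:7]` is a chain of three heavy atoms: C6 is triple-bonded to N1, which bears a formal positive charge, and C7 is singly bonded to N1 and bears a formal negative charge. The alkyne `C[C:4]#[C:2]c1cccnc1` has its triple bond between C4 and C2. Its pyridine ring is attached to C2 through a ring carbon, with one further ring carbon between that atom and the ring nitrogen. The product `C[C:4]1=[C:2](c2cccnc2)[CH2:7][N:1]=[CH:6]1` is a neutral molecule with a five-membered ring of C4, C2, C7, N1 and C6. Two bonds are new: C6-C4 forms at one end of the ylide, and C7-C2 forms at the other. No bond breaks outright. C4-C2 is a double bond in the product, and N1 and C6 are joined there by a double bond. C7 is a methylene carbon between N1 and C2.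

The two levels differ in how the energy is computed, not in the structures: the geometries are those of B3LYP-D3(BJ)/def2-SVP; electronic energies in the gas phase are used throughout; each reaction energy is taken between the separate, relaxed molecules of the two sides. This step's reaction energy reads -88.2 kcal/mol at M06-2X/def2-TZVP and -93.0 kcal/mol at ωB97M-V/def2-TZVP, a shift of -4.8 kcal/mol. Among the 296 steps counted for this class, the median shift is -4.8 kcal/mol and eight of ten fall between -5.7 kcal/mol and -4.2 kcal/mol; this step is among those counted and lies inside that span. As to a further step of the class, the estimate of the reaction energy at ωB97M-V/def2-TZVP is the value at M06-2X/def2-TZVP less 4.8 kcal/mol, usually to within 0.9 kcal/mol, that span's farthest reach from its median; it is the shift's spread that the margin measures: how near either level comes to the true value is another matter. On this step -88.2 kcal/mol less 4.8 kcal/mol gives -93.0 kcal/mol, which is the value computed at ωB97M-V/def2-TZVP to the tenth.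

How often such an estimate holds was counted on some computed cases of the class; for further cases it may hold less often.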